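At the reactant end of the path, before any bond has started to change, I have two molecules in hand, `C=CC[N+:2](=[CH2:4])[O-:9]` and `N#C[C:6](C#N)=[CH2:8]`, and the other end of the path is one ring compound, `C=CC[N:2]1[CH2:4][CH2:8][C:6](C#N)(C#N)[O:9]1`.

The step drawn here, read from left to right, is a 1,3-dipolar cycloaddition of a nitrone to an alkene.

I start with the nitrone, reading it the way I read any drawing. Its reacting part is three atoms in a row: the methylene carbon C4, double-bonded to the nitrogen N2, and the oxygen O9, single-bonded to that same nitrogen. N2 carries the formal plus charge and O9 the formal minus charge. C4 bears two hydrogens and nothing else. On N2 sits an allyl group, joined through its methylene carbon. The double bond at the end of that group carries no label and stands unchanged in the product as drawn.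

The alkene has all its substituents on one carbon. C8 is a bare methylene end. C6, the other alkene carbon, bears two cyano groups, and both stand intact in the product.

Now the bookkeeping. Two bonds form. C4-C8 joins the methylene carbon of the nitrone to the methylene end of the alkene. O9-C6 joins the oxygen to the carbon that holds the cyano groups. These new bonds tie the two molecules into one ring, running N2, C4, C8, C6, O9 and back to N2. No bond breaks outright. C4-N2 drops to a single bond, and C8-C6 drops to a single bond. N2-O9 is drawn as a single bond on both sides of the arrow, so the drawing alone shows no change in it.

The product as drawn carries no formal charges. N2 is a neutral nitrogen with three single bonds, to C4, to O9 and to the allyl group. C4 and C8 are now two neighbouring methylene groups in the ring. C6 has four neighbours: O9, C8 and the two cyano carbons. At the saddle point the reacting atoms form a ring of five atoms.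

Energies are electronic, at B3LYP-D3(BJ)/def2-SVP in the gas phase, counted from the complex of the two partners; how far a bond has come means the share made of its change in Wiberg bond order between the path's two ends. 6.2 kcal/mol up to the saddle point, -15.9 kcal/mol from end to end of the path. The saddle point in numbers: C4-C8 2.03 Å (bond order 0.48) and O9-C6 2.41 Å (bond order 0.19). 33%: so far, on the mean, the two forming bonds have come at the saddle point; over 415 steps of the class, computed alike, the median is 39%, and the middle eight tenths run from 30% to 42%: this step lies inside that span. Up to a reaction energy of -20.9 kcal/mol, their median, these steps make up the more downhill half, with saddle points at a median of 37%; the other half at 41%: in this class the bonds have come less far at the saddle points of the more downhill steps; this step is of the less downhill half. Beside two other classes computed alike, from the most downhill on, each with its median reaction energy and the median of how far the bonds have come at its saddle points: 120 steps of the kind an epoxidation of an alkene by a peracid (the Prilezhaev reaction): -52.6 kcal/mol, 28%; this step's own class, 415 steps: -20.9 kcal/mol, 39%; 409 steps of the kind a retro-hetero-Diels-Alder loss of carbon dioxide from a 3,6-dihydro-2-pyranone to a diene: -0.4 kcal/mol, 53%. Within 9 points of the median of this step's class: there lie eight of ten or more of its steps, and so much a next step of the class has to allow for; less far the more downhill that next step is.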